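As drawn, `C[C:5]#[N+:9][CH2-:7].CCC[C:2]#[N:8]>>CCC[C:2]1=[N:8][CH2:7][N:9]=[C:5]1C` puts a methyl group on C5 and a propyl group on C2. As drawn, from left to right, this step is a 1,3-dipolar cycloaddition of a nitrile ylide to a cyano group. In the nitrile ylide `C[C:5]#[N+:9][CH2-:7]`, C5 is triple-bonded to N9, which carries the positive formal charge, and C7, the methylene end attached to N9, carries the negative one. In `CCC[C:2]#[N:8]`, the cyano group joins C2 to N8 by a triple bond. Two bonds form, C5-C2 and C7-N8, and they close a five-membered ring of C2, N8, C7, N9 and C5. The product `CCC[C:2]1=[N:8][CH2:7][N:9]=[C:5]1C` holds that ring, with C7 a methylene group linking N8 and N9, a double bond from C2 to N8 and another from C5 to N9, and it carries no formal charge. Gas phase, electronic energies, barriers from the separated molecules; the geometries come from B3LYP-D3(BJ)/def2-SVP. This step's barrier is 11.2 kcal/mol at B3LYP/def2-SVP and 5.8 kcal/mol at B3LYP-D3(BJ)/def2-SVP: it moves by -5.4 kcal/mol. Computed alike, 34 steps of its class show a median move of -6.2 kcal/mol; the middle eight tenths reach from -8.2 kcal/mol to -5.1 kcal/mol: this step lies inside that span. The class's median added to the barrier at B3LYP/def2-SVP estimates the barrier at B3LYP-D3(BJ)/def2-SVP for a next step computed alike, 2.0 kcal/mol being the allowance: in eight of ten cases or more a counted step stayed within the allowance. With no median added, this step's two barriers, 11.2 kcal/mol and 5.8 kcal/mol, are 5.4 kcal/mol apart; after the median is added the sum, 5.0 kcal/mol, stands 0.8 kcal/mol away, within the allowance. This step is itself among the 34 steps counted.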